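Which bonds have to be made and broken, and between which labelled atoms, in `CO[C:7]1=[CH:9]C[CH:2]=[CH:8]1.N#C[C:6]#[CH:1]>>CO[C:7]1=[CH:8][C@H:2]2C[C@@H:9]1[C:6](C#N)=[CH:1]2`? As drawn, from left to right, this step is a Diels-Alder reaction with an alkyne as the dienophile.

Which bonds are new, and which are lost? The two bonds to be made are C9-C6 and C2-C1, and no bond breaks. Four further bonds change their order as drawn. C9-C7 drops to a single bond, and C8-C2 drops to a single bond. C7-C8 rises to a double bond. C6-C1 goes from a triple bond to a double bond.

What is the diene? It is `CO[C:7]1=[CH:9]C[CH:2]=[CH:8]1`, a ring of five carbon atoms. Its two ends, C9 and C2, each bear one hydrogen and are linked through the ring's methylene group. Between them lie the inner carbons C7 and C8. C7 bears the methoxy group, and C8 bears one hydrogen.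

What is the alkyne? It is `N#C[C:6]#[CH:1]`, with one hydrogen on C1 and the cyano group on C6.

Which end meets which? The methoxy group stands on the carbon joined to C9. The new bond from C9 goes to C6, the carbon with the cyano group, and the new bond from C2 goes to C1, the carbon with the hydrogen. At the saddle point C9, C6, C1, C2, C8 and C7 form a ring of six atoms.

What is new in the product? In `CO[C:7]1=[CH:8][C@H:2]2C[C@@H:9]1[C:6](C#N)=[CH:1]2` a six-membered ring has closed, and the old methylene group bridges it between C9 and C2. C9 and C2 are now bridgeheads, each with one hydrogen.

Counted from the separated molecules: electronic energies, gas phase, geometries from B3LYP-D3(BJ)/def2-SVP throughout. From B3LYP-D3(BJ)/def2-SVP to ωB97M-V/def2-TZVP this step's barrier goes from 10.0 kcal/mol to 16.2 kcal/mol: by +6.2 kcal/mol. Its class, 78 steps computed alike, has a median of +5.5 kcal/mol for that change, with eight of ten from +3.9 kcal/mol to +7.8 kcal/mol: this step lies inside that span. In eight of ten or more of these steps the class's median, added to the barrier at B3LYP-D3(BJ)/def2-SVP, gave the barrier at ωB97M-V/def2-TZVP to within 2.3 kcal/mol: on a next step of the class computed alike allow for that much. For this step too the sum came within the allowance: 15.5 kcal/mol, 0.7 kcal/mol from its barrier at ωB97M-V/def2-TZVP; taken as it is, the barrier at B3LYP-D3(BJ)/def2-SVP misses that at ωB97M-V/def2-TZVP by 6.2 kcal/mol; this step is itself among the 78 steps counted.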